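`[H]/N=C/[CH:4]=[N:6]/[H].C[C:5]1([CH3:9])C[CH2:3]1`

Six reacting atoms, C3, C4, N6, H9, C9 and C5, make up the ring at the saddle point of this step, and the step is drawn as `[H]/N=C/[CH:4]=[N:6]/[H].C[C:5]1([CH3:9])C[CH2:3]1>>[H]/N=C/[CH:4]([NH2:6])[CH2:3]C[C:5](C)=[CH2:9]`. I read this scheme by following which atoms change partners. On the left sits a molecule with two carbon-nitrogen double bonds; on the right, a three-membered carbon ring with two methyl groups on C5. C3 is a ring methylene carbon, and C9 is one of the methyl carbons. C3-C4 forms and C5-C3 breaks. The three-membered ring is open in the product. The hydrogen H9 changes partners from the methyl carbon to the nitrogen: C9-H9 breaks and H9-N6 forms. C5-C9 rises to a double bond, C4-N6 drops to a single bond, and the other carbon-nitrogen double bond stays as drawn.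

The saddle point and the minima on both sides were optimised at B3LYP-D3(BJ)/def2-SVP in the gas phase; the other two levels are single points on those geometries. How high is the barrier at the level of the optimisation? What do the other two levels give on those geometries? How far apart do the numbers lie?

For everything below, unless something else is named, an energy here is an electronic energy at B3LYP-D3(BJ)/def2-SVP in the gas phase, and a barrier is counted from the separated molecules. The optimisation's own level gives the step a barrier of 49.6 kcal/mol in electronic energy above the separated molecules at B3LYP-D3(BJ)/def2-SVP in the gas phase. Of the two single points, I take first the one that keeps the basis set of the optimisation: it comes out with a barrier of 57.8 kcal/mol in electronic energy above the separated molecules at B3LYP/def2-SVP//B3LYP-D3(BJ)/def2-SVP in the gas phase. The single point with another functional and another basis set has a barrier of 60.6 kcal/mol in electronic energy above the separated molecules at M06-2X/def2-TZVP//B3LYP-D3(BJ)/def2-SVP in the gas phase.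

Now the gaps between the levels, in the same order. In electronic energy in the gas phase, the change from B3LYP-D3(BJ)/def2-SVP to B3LYP/def2-SVP//B3LYP-D3(BJ)/def2-SVP raises the barrier, counted from the separated molecules, by 8.3 kcal/mol. For the second single point, in electronic energy in the gas phase, the change from B3LYP-D3(BJ)/def2-SVP to M06-2X/def2-TZVP//B3LYP-D3(BJ)/def2-SVP raises the barrier, counted from the separated molecules, by 11.1 kcal/mol.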